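Which groups stand at the reacting atoms? The drawing answers that before any energy does: `c1cc(-c2c[c:5]([O:6][CH2:7][CH:2]=[CH2:8])[cH:4][cH:3][cH:1]2)co1>>C1=C(c2ccoc2)[CH:1]=[CH:3][C@@H:4]([CH2:8][CH:2]=[CH2:7])[C:5]1=[O:6]`. On the left, C5 of a benzene ring carries O6, and O6 carries an allyl chain running C7, C2, C8, with C8 as its terminal methylene end. Next to C5 stands C4, which bears a hydrogen. A furyl group sits on the benzene carbon next to C1, with one unlabelled ring carbon between it and C5.

The step drawn here, read from left to right, is a Claisen-type [3,3]-sigmatropic rearrangement of an allyl vinyl or allyl aryl ether, sulfide or amine. What must change can be read off: C4-C8 forms and O6-C7 breaks. C5-O6 rises to a double bond and C7-C2 rises to a double bond, while C2-C8 drops to a single bond and C4-C5 drops to a single bond. In the old benzene ring, C3-C1 rises to a double bond and C4-C3 drops to a single bond. The calculation has six of the labelled atoms in a ring at the transition state, in the chair form.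

What has to be paid for all this? The forecaster reasoned that the price would be set by stretching the carbon-oxygen bond and disturbing the benzene ring. It thought the incipient C4-C8 bond would pay back only part of that. The furyl group should be too remote from C4 to shift the barrier much. And where should the step end? The forecaster argued that the new carbon-carbon bond and the carbonyl group would roughly cancel the lost carbon-oxygen bond and the lost stabilization of the benzene ring. It expected the dienone to end below the ether. It also expected the furyl group to add a small stabilization by conjugation with the dienone.

Any number needs its terms: energies are given in electronic energy at ωB97M-V/def2-TZVP//B3LYP-D3(BJ)/def2-SVP in the gas phase and a barrier is counted from the reactant at its lowest located minimum, unless something else is named. How high is the saddle point? The calculation places it at a barrier of 39.9 kcal/mol above the reactant at its lowest located minimum, in electronic energy at ωB97M-V/def2-TZVP//B3LYP-D3(BJ)/def2-SVP in the gas phase. The blind forecast of 33.0 kcal/mol for the barrier in electronic energy above the reactant at its lowest located minimum at ωB97M-V/def2-TZVP//B3LYP-D3(BJ)/def2-SVP in the gas phase lies 6.9 kcal/mol under the calculated value.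

From which point is that climb counted? Another zero is available, and counting from it yields a barrier of 39.5 kcal/mol above the minimum at the reactant end of the path, in electronic energy at ωB97M-V/def2-TZVP//B3LYP-D3(BJ)/def2-SVP in the gas phase.

What happens on the same structures with other methods? Keeping the structures of the saddle point and of the minima on both sides as B3LYP-D3(BJ)/def2-SVP gave them, the barrier in electronic energy above the reactant at its lowest located minimum in the gas phase is 34.0 kcal/mol at B3LYP-D3(BJ)/def2-SVP, 35.4 kcal/mol at B3LYP/6-31G(d), 37.2 kcal/mol at PBE0-D3(BJ)/def2-SVP, 39.9 kcal/mol at ωB97X-D/def2-TZVP and 39.9 kcal/mol at ωB97M-V/def2-TZVP. Taking the shifts one by one, going from B3LYP-D3(BJ)/def2-SVP to B3LYP/6-31G(d)//B3LYP-D3(BJ)/def2-SVP, in electronic energy in the gas phase, raises the barrier, counted from the reactant at its lowest located minimum, by 1.4 kcal/mol. Next, going from B3LYP-D3(BJ)/def2-SVP to PBE0-D3(BJ)/def2-SVP//B3LYP-D3(BJ)/def2-SVP, in electronic energy in the gas phase, raises the barrier, counted from the reactant at its lowest located minimum, by 3.2 kcal/mol. Then going from B3LYP-D3(BJ)/def2-SVP to ωB97X-D/def2-TZVP//B3LYP-D3(BJ)/def2-SVP, in electronic energy in the gas phase, raises the barrier, counted from the reactant at its lowest located minimum, by 5.9 kcal/mol.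

Where does the step lead? The path closes on a 9.1 kcal/mol reaction energy between the minima at the two ends of the path, in electronic energy at ωB97M-V/def2-TZVP//B3LYP-D3(BJ)/def2-SVP in the gas phase. The same ends show a 10.1 kcal/mol reaction energy between the minima at the two ends of the path, in electronic energy at B3LYP-D3(BJ)/def2-SVP in the gas phase. Another count comes to a 7.5 kcal/mol reaction energy between the reactant and the product, each at its lowest located minimum, in electronic energy at ωB97M-V/def2-TZVP//B3LYP-D3(BJ)/def2-SVP in the gas phase. The blind forecast of -3.0 kcal/mol for the reaction energy in electronic energy between the reactant and the product, each at its lowest located minimum at ωB97M-V/def2-TZVP//B3LYP-D3(BJ)/def2-SVP in the gas phase lies 10.5 kcal/mol under the calculated value.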